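`C[CH:9]=[N+:5]=[N-:4].COC[C:1](C)=[CH2:7]`

How far does the barrier of this step differ from one level of theory to the next?

Start with the ring of five reacting atoms at the saddle point, C9, N5, N4, C1 and C7, the atoms in which the bonds change. The reaction as drawn shows where each of them sits: `C[CH:9]=[N+:5]=[N-:4].COC[C:1](C)=[CH2:7]>>COC[C@:1]1(C)[N:4]=[N:5][C@H:9](C)[CH2:7]1`.

As drawn, from left to right, this step is a 1,3-dipolar cycloaddition of a diazo compound to an alkene.

On the left stands the diazo compound, with C9 carrying a methyl group and a hydrogen, N5 in the middle of the chain and N4 at its end. Its partner is the alkene: C7 is a methylene end, and C1 carries a methyl group and a methoxymethyl group. On the right, C9 is bonded to C7 and N4 to C1, so two bonds form. C7-C1 drops to a single bond. C9-N5 drops to a single bond as well.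

The saddle point and the minima on both sides were optimised once, at B3LYP-D3(BJ)/def2-SVP. Every other level in this answer is a single point on those same structures. A barrier belongs to some level, so we name the level each time. What does each other level do to the barrier of this one saddle point? What is the barrier at each of them? And what is the reaction energy? Here the level is B3LYP-D3(BJ)/def2-SVP in the gas phase, energies are told in electronic energy and a barrier is measured from the separated molecules, save where something else is named.

Take the shifts one at a time, beginning with the level that keeps the basis set of the geometry's own level. In electronic energy in the gas phase, the change from B3LYP-D3(BJ)/def2-SVP to B3LYP/def2-SVP//B3LYP-D3(BJ)/def2-SVP raises the barrier, counted from the separated molecules, by 7.4 kcal/mol.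

Three levels remain, all with one other functional, and we take them basis set by basis set. In electronic energy in the gas phase, the change from B3LYP-D3(BJ)/def2-SVP to M06-2X/6-31G(d)//B3LYP-D3(BJ)/def2-SVP raises the barrier, counted from the separated molecules, by 1.5 kcal/mol. With the next basis set, in electronic energy in the gas phase, the change from B3LYP-D3(BJ)/def2-SVP to M06-2X/6-311+G(d,p)//B3LYP-D3(BJ)/def2-SVP raises the barrier, counted from the separated molecules, by 2.7 kcal/mol. With the last one, in electronic energy in the gas phase, the change from B3LYP-D3(BJ)/def2-SVP to M06-2X/def2-TZVP//B3LYP-D3(BJ)/def2-SVP raises the barrier, counted from the separated molecules, by 5.1 kcal/mol.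

Now the barriers themselves, in the same order of levels. The starting value is a 10.7 kcal/mol barrier above the separated molecules, in electronic energy at B3LYP-D3(BJ)/def2-SVP in the gas phase. Next stands an 18.1 kcal/mol barrier above the separated molecules, in electronic energy at B3LYP/def2-SVP//B3LYP-D3(BJ)/def2-SVP in the gas phase. The first of the three remaining levels yields a 12.2 kcal/mol barrier above the separated molecules, in electronic energy at M06-2X/6-31G(d)//B3LYP-D3(BJ)/def2-SVP in the gas phase. The second yields a 13.4 kcal/mol barrier above the separated molecules, in electronic energy at M06-2X/6-311+G(d,p)//B3LYP-D3(BJ)/def2-SVP in the gas phase. The third yields a 15.8 kcal/mol barrier above the separated molecules, in electronic energy at M06-2X/def2-TZVP//B3LYP-D3(BJ)/def2-SVP in the gas phase.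

What about the two ends of the path, the diazo compound and the alkene on one side and the product on the other? Keeping the same order, the calculation begins with a -38.1 kcal/mol reaction energy between the separate, relaxed molecules of the two sides, in electronic energy at B3LYP-D3(BJ)/def2-SVP in the gas phase. Next stands a -31.4 kcal/mol reaction energy between the separate, relaxed molecules of the two sides, in electronic energy at B3LYP/def2-SVP//B3LYP-D3(BJ)/def2-SVP in the gas phase. Then comes a -47.0 kcal/mol reaction energy between the separate, relaxed molecules of the two sides, in electronic energy at M06-2X/6-31G(d)//B3LYP-D3(BJ)/def2-SVP in the gas phase. The one behind it is a -43.3 kcal/mol reaction energy between the separate, relaxed molecules of the two sides, in electronic energy at M06-2X/6-311+G(d,p)//B3LYP-D3(BJ)/def2-SVP in the gas phase. The last entry is a -39.7 kcal/mol reaction energy between the separate, relaxed molecules of the two sides, in electronic energy at M06-2X/def2-TZVP//B3LYP-D3(BJ)/def2-SVP in the gas phase.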